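Two bonds are at stake in `C[B:6](C)[CH2:4]/[CH:2]=[CH:8]\c1cccc([N+](=O)[O-])c1>>C[B:6](C)[C@@H:8](c1cccc([N+](=O)[O-])c1)[CH:2]=[CH2:4]`: B6-C8 has to form and B6-C4 has to break. I read the drawing atom by atom. In the reactant, B6 carries two methyl groups and C4. C4 is a methylene carbon joined to C2. C2 is double-bonded to C8, and C8 bears a hydrogen and the aryl ring with its nitro group. In the product, B6 is bonded to C8. C8 keeps the aryl ring. C4-C2 rises to a double bond, and C2-C8 drops to a single bond. So boron has passed from one end of the chain C4, C2, C8 to the other. The two methyl groups stay on boron. Reactant and product are isomers. As drawn, from left to right, this step is a 1,3-borotropic shift of an allylboron compound.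

The drawing gives me the bonds. It gives me no energy. For that I turn to the calculation. The saddle point and the minima on both sides were optimised at B3LYP-D3(BJ)/def2-SVP, and every other level here is a single point on those structures. Two things are open. How high is the barrier? How far does that number differ from level to level? A third question waits at the end: what does the reaction energy come to?

What follows is electronic energy at B3LYP-D3(BJ)/def2-SVP in the gas phase wherever nothing else is named, with each barrier counted from the minimum at the reactant end of the path.

I take the shifts now, one level at a time. For the first single point, in electronic energy in the gas phase, the change from B3LYP-D3(BJ)/def2-SVP to B3LYP/6-31G(d)//B3LYP-D3(BJ)/def2-SVP raises the barrier, counted from the minimum at the reactant end of the path, by 1.4 kcal/mol. I keep the functional and change the basis set. With that, in electronic energy in the gas phase, the change from B3LYP-D3(BJ)/def2-SVP to B3LYP/def2-SVP//B3LYP-D3(BJ)/def2-SVP raises the barrier, counted from the minimum at the reactant end of the path, by 1.6 kcal/mol. Now I switch to another functional and another basis set. Here, in electronic energy in the gas phase, the change from B3LYP-D3(BJ)/def2-SVP to M06-2X/6-311+G(d,p)//B3LYP-D3(BJ)/def2-SVP lowers the barrier, counted from the minimum at the reactant end of the path, by 5.0 kcal/mol. The next level keeps that basis set and has a new functional. For this one, in electronic energy in the gas phase, the change from B3LYP-D3(BJ)/def2-SVP to ωB97X-D/6-311+G(d,p)//B3LYP-D3(BJ)/def2-SVP lowers the barrier, counted from the minimum at the reactant end of the path, by 2.1 kcal/mol. The last level changes both again. Here, in electronic energy in the gas phase, the change from B3LYP-D3(BJ)/def2-SVP to ωB97M-V/def2-TZVP//B3LYP-D3(BJ)/def2-SVP lowers the barrier, counted from the minimum at the reactant end of the path, by 3.7 kcal/mol.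

Now the barriers themselves, in the same order. My starting point is a barrier in electronic energy above the minimum at the reactant end of the path at B3LYP-D3(BJ)/def2-SVP in the gas phase that comes to 17.1 kcal/mol. The first single point brings a barrier in electronic energy above the minimum at the reactant end of the path at B3LYP/6-31G(d)//B3LYP-D3(BJ)/def2-SVP in the gas phase that comes to 18.5 kcal/mol. Beside it I write a barrier in electronic energy above the minimum at the reactant end of the path at B3LYP/def2-SVP//B3LYP-D3(BJ)/def2-SVP in the gas phase that comes to 18.7 kcal/mol. Next comes a barrier in electronic energy above the minimum at the reactant end of the path at M06-2X/6-311+G(d,p)//B3LYP-D3(BJ)/def2-SVP in the gas phase that comes to 12.1 kcal/mol. Then I note a barrier in electronic energy above the minimum at the reactant end of the path at ωB97X-D/6-311+G(d,p)//B3LYP-D3(BJ)/def2-SVP in the gas phase that comes to 15.0 kcal/mol. The series closes with a barrier in electronic energy above the minimum at the reactant end of the path at ωB97M-V/def2-TZVP//B3LYP-D3(BJ)/def2-SVP in the gas phase that comes to 13.4 kcal/mol.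

That leaves the third question, the energy between the two ends of the path. I walk the same levels once again. My starting point has a 5.6 kcal/mol reaction energy in electronic energy between the minima at the two ends of the path at B3LYP-D3(BJ)/def2-SVP in the gas phase. The first single point brings a 6.9 kcal/mol reaction energy in electronic energy between the minima at the two ends of the path at B3LYP/6-31G(d)//B3LYP-D3(BJ)/def2-SVP in the gas phase. Beside it stands a 7.1 kcal/mol reaction energy in electronic energy between the minima at the two ends of the path at B3LYP/def2-SVP//B3LYP-D3(BJ)/def2-SVP in the gas phase. Next comes a 3.9 kcal/mol reaction energy in electronic energy between the minima at the two ends of the path at M06-2X/6-311+G(d,p)//B3LYP-D3(BJ)/def2-SVP in the gas phase. Then I note a 4.1 kcal/mol reaction energy in electronic energy between the minima at the two ends of the path at ωB97X-D/6-311+G(d,p)//B3LYP-D3(BJ)/def2-SVP in the gas phase. The series closes with a 3.5 kcal/mol reaction energy in electronic energy between the minima at the two ends of the path at ωB97M-V/def2-TZVP//B3LYP-D3(BJ)/def2-SVP in the gas phase.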